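`CCC(=O)[C:2]1=[CH:4][CH:6]=[CH:7][C:8](C)(C)[S:5]1`

Look at the groups in this reaction: C8 carries two methyl groups, and C2 carries a carbonyl group with an ethyl group on it: `CCC(=O)[C:2]1=[CH:4][CH:6]=[CH:7][C:8](C)(C)[S:5]1>>CCC(=O)[C:2](/[CH:4]=[CH:6]\[CH:7]=[C:8](C)C)=[S:5]`. As drawn, from left to right, this step is a six-electron ring opening of a 2H-thiopyran, in which the bond from sulfur to the saturated ring carbon breaks, to an open-chain thiocarbonyl compound with a cis middle double bond. What is the molecule on the left? It is a six-membered ring with one sulfur and five carbons. S5 has two neighbours, C2 and C8, and bears nothing else. From C2 the ring runs through C4, C6 and C7 to C8, with double bonds between C2 and C4 and between C6 and C7. C4, C6 and C7 each bear one hydrogen, and C8 bears none. What is the molecule on the right? It is an open chain. S5 is bonded to C2 alone, and C2 also holds the carbonyl carbon and C4. The chain runs on through C6 and C7 to C8, which ends it with its two methyl groups. Which bond is gone? S5-C8 is lost. Which atoms are newly joined? No pair is: every other bond links the same two atoms on both sides. What changes along the chain? S5-C2 rises to a double bond, C6-C4 rises to a double bond, and C8-C7 rises to a double bond. C4-C2 drops to a single bond, and C7-C6 drops to a single bond. One set of geometries, optimised at B3LYP-D3(BJ)/def2-SVP, serves both levels; all energies are electronic energies in the gas phase; reaction energies are differences between the reactant and the product, each at its lowest located minimum. For this step the calculation gives a reaction energy of 19.8 kcal/mol at M06-2X/def2-TZVP and of 21.5 kcal/mol at ωB97M-V/def2-TZVP: a shift of +1.7 kcal/mol. Within the class, over 290 counted steps, the shift has a median of +1.4 kcal/mol, eight of ten from +0.8 kcal/mol to +1.7 kcal/mol; this step is among those counted and lies at the upper end of that span. For a further step of this class, add 1.4 kcal/mol to its reaction energy at M06-2X/def2-TZVP to estimate the one at ωB97M-V/def2-TZVP, allowing 0.6 kcal/mol (how far that span reaches from its median); it is the shift's spread that the margin measures: how near either level comes to the true value is another matter. Worked on this step, 19.8 kcal/mol plus 1.4 kcal/mol makes 21.2 kcal/mol; the value computed at ωB97M-V/def2-TZVP is 21.5 kcal/mol, a gap of 0.3 kcal/mol, inside the margin.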